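`C[N-:3][N+:6]#[C:4]c1ccccc1.CO[C:2]#[C:9]C`

What does swapping the methoxy group on C2 for a trifluoromethyl group do to this ring closure?

Start with the drawing: `C[N-:3][N+:6]#[C:4]c1ccccc1.CO[C:2]#[C:9]C>>CO[c:2]1[c:4](-c2ccccc2)[n:6][n:3](C)[c:9]1C`. One molecule, `C[N-:3][N+:6]#[C:4]c1ccccc1`, offers two reacting atoms: C4, which carries a phenyl group, and N3, which carries a methyl group, with N6 standing between them. The other molecule, `C[C:9]#[C:2]OC`, offers the two carbons of its triple bond: C2 carries the methoxy group and C9 carries a methyl group. Two bonds form, C4-C2 and N3-C9, and a ring of five atoms closes, here `COc1c(-c2ccccc2)nn(C)c1C`.

The second reaction keeps all of this and changes one group. Its alkyne is `C[C:9]#[C:2]C(F)(F)F`, and its ring is `C[c:9]1[c:2](C(F)(F)F)[c:4](-c2ccccc2)[n:6][n:3]1C`. The trifluoromethyl group stands on C2, directly on an atom that gains a bond.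

Here is what a forecaster would say from the structures alone. The forecaster reasoned that a methoxy group would push the empty orbital of the alkyne up by lone-pair donation. It reasoned that C2 would then be less willing to accept C4. The forecaster expected a trifluoromethyl group to do the opposite by pure induction and to make the triple bond electrophilic. The forecaster thought the orientation drawn here would temper that advantage somewhat. It concluded that the trifluoromethyl member would have the lower barrier, and it guessed a definite gap between the two.

The setting, unless another is named: electronic energy, ωB97M-V/def2-TZVP//B3LYP-D3(BJ)/def2-SVP, the gas phase, with a barrier measured from the complex of the two partners. The blind forecast that the trifluoromethyl member would have the lower barrier holds: the barrier in electronic energy above the complex of the two partners at ωB97M-V/def2-TZVP//B3LYP-D3(BJ)/def2-SVP in the gas phase for the methoxy member, 14.9 kcal/mol, is higher than that for the trifluoromethyl member, 8.8 kcal/mol. From one member to the other, the barrier in electronic energy above the complex of the two partners at ωB97M-V/def2-TZVP//B3LYP-D3(BJ)/def2-SVP in the gas phase of the methoxy member lies 6.1 kcal/mol above that of the trifluoromethyl member. The blind forecast of 4.0 kcal/mol for the gap by which the trifluoromethyl member would lie below the other, both barriers taken in electronic energy above the complex of the two partners at ωB97M-V/def2-TZVP//B3LYP-D3(BJ)/def2-SVP in the gas phase, came out 2.1 kcal/mol too small.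

Now go to the two transition states, and take the bonds one at a time. The group that was changed stands on C2. The bond to ask about next is C4-C2, the one that C2 forms. C4-C2 at the transition state of the methoxy member, 2.33 Å, is shorter than that bond at the transition state of the trifluoromethyl member, 2.41 Å. Then comes N3-C9, at the other end of the ring, on the carbon that carries a methyl group in both members. N3-C9 at the transition state of the methoxy member, 2.52 Å, is longer than that bond at the transition state of the trifluoromethyl member, 2.38 Å.

A second measure needs a definition: by bond order is meant the Wiberg bond order in the IAO basis, at B3LYP-D3(BJ)/def2-SVP. How far has each forming bond come on that measure? The two members are about the same in the share of its change in bond order that C4-C2 has made and the share of its change in bond order that N3-C9 has made, all at the transition state. For the trifluoromethyl member alone, at the transition state of the trifluoromethyl member, N3-C9 and C4-C2 are about equally far along. Seen along the whole path, the transition state is early in both members.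

Where does the step end? The reaction energy in electronic energy between the minima at the two ends of the path at ωB97M-V/def2-TZVP//B3LYP-D3(BJ)/def2-SVP in the gas phase for the trifluoromethyl member, -111.6 kcal/mol, and that for the methoxy member, -111.2 kcal/mol, are about the same.

Which distance at the transition state goes with the barrier in this pair?

In this pair the lower barrier in electronic energy above the complex of the two partners at ωB97M-V/def2-TZVP//B3LYP-D3(BJ)/def2-SVP in the gas phase goes with the shorter N3-C9 distance at the transition state.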